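Look at this step with me, class, and keep your eyes on the structures: `CC(N(C(C)C)C(=O)/[CH:8]=[CH:3]/C1CCc2c(cccc2)C=1)C.[CH:7]1=[CH:2][CH:6]=[CH:9]C1>>[CH:6]1[C@@H:9]2[C@H:3]([C@H:8](C(N(C(C)C)C(C)C)=O)[C@H:7]([CH:2]=1)C2)C1CCc2ccccc2C=1`

The forecaster thought the amide group would be a weak activator. It reasoned that nitrogen lone-pair donation would reduce the electron demand of the carbonyl group. It thought the two isopropyl groups might also twist the amide partly out of conjugation with the alkene. The forecaster had the structures, the changing bonds, the method and the questions, and no number.

So what about the barrier? The forecaster reasoned that the alkenyl ring group on C3 should lose part of its extended conjugation on reaction. The forecaster concluded that these points should give a barrier higher than for a simple acrylate.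

And the two forming bonds? The forecaster reasoned that the carbonyl group would polarize the alkene and make C3 the more electrophilic end. That should make C3-C9 the shorter bond. It expected the alkenyl group on C3 to offset this by stabilizing charge at C3 and hindering approach there. It also judged the amide too poor an acceptor for a strong polar bias. The forecaster concluded that the asynchrony would be mild, with C3-C9 slightly shorter and C8-C7 slightly longer.

Now read the drawing yourself. C8 bears the amide group, and C3 bears the ring alkene. C3-C9 and C8-C7 are the two bonds that form. C8-C3 falls to a single bond, and so do C9-C6 and C2-C7, while C6-C2 becomes a double bond. C9 and C7 are both joined to the methylene carbon of the cyclopentadiene, which becomes the bridge of the product.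

The drawing shows a Diels-Alder reaction.

The energies and geometries rest on a neural network potential named OrbMol v2. The potential approximates ωB97M-V/def2-TZVPD. A small network trained on related steps at the potential's target DFT level corrected geometries and energies alike.

Barriers are counted from the complex of both partners, in gas-phase electronic energy.

How high is the climb, then? The step comes with an activation barrier of 18.9 kcal/mol. The blind guess of 20.0 kcal/mol for the barrier proved 1.1 kcal/mol too high. The barrier is counted from a single conformer and arrangement of the partners, and a lower one may exist.

What about the step as a whole? Here you have a reaction energy that comes to -19.3 kcal/mol, between the minima at either end.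

Now turn to the bonds. The charges and the Wiberg bond orders come from GFN2-xTB. How far have they changed at the transition state? The transition state has C3-C9 with a bond order of 0.32 at the saddle point and C8-C7 with a bond order of 0.31. Next come C8-C3 with a bond order of 1.43 and C9-C6 with a bond order of 1.47. Beside these sit C6-C2 with a bond order of 1.39 and C2-C7 with a bond order of 1.47.

In the product, you find C3-C9 at 1.58 Å at the product end and C8-C7 measuring 1.57 Å at the product end of the path.

And the lengths at the transition state? The computed structure shows C3-C9 of length 2.18 Å in the transition state. The forecast of 2.19 Å for C3-C9 ended up 0.01 Å too long. For the other new bond, you read C8-C7 measuring 2.22 Å in the transition structure. The guess of 2.30 Å for C8-C7 was 0.08 Å too long. The carbonyl group on the alkene lies under the diene (endo), and the other approach is not told here.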